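Look at the step as drawn: `[Pd+:2]<-1([CH2:5][CH2:3]c2c(OC)cc3occ(-c4ccc(c(O)c4)OC)c(=O)c3c2)<-[P:6](c2ccccc2[P:4]1(C)C)(C)C>>[PdH+:2]<-1<-2(<-[CH2:5]=[CH:3]1c1c(cc3c(c(c(-c4cc(O)c(cc4)OC)co3)=O)c1)OC)<-[P:4](c1c([P:6]2(C)C)cccc1)(C)C`. Begin at the far end of the alkyl chain, at the benzene ring with a hydroxy group and a methoxy group on neighbouring carbons. That ring hangs from a ring containing an oxygen atom, on the carbon next to a ketone. This oxygen ring is fused to a second benzene ring, which carries another methoxy group. On the carbon beside that methoxy group sits C3, and here you leave the aromatic part behind. C3 carries H3 and is bonded to C5, and C5 is bonded to Pd2. Keep your finger on H3, for this is the atom to follow. OrbMol v2 (a neural network potential) supplied the structures and energies.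

What sits on the metal? In the starting complex Pd2 holds bis(dimethylphosphino)benzene. Both phosphorus atoms carry a pair of methyl groups, and each reaches Pd2 from the same benzene ring. What kind of step is this? What happens here is the loss of a beta hydrogen from a cationic palladium alkyl to the metal. Which atoms move? In the drawing Pd2-H3 forms while C3-H3 breaks; C3 joins Pd2 as part of the bound alkene.

What does the drawing leave open? At the start H3 and C3 are held by Pd2 in an agostic contact, which the drawing leaves out. And how do the groups sit around the metal? On Pd2, C5 lies opposite P6 at the start and the former H3 opposite P4 at the end; rearranged forms were left out. What about the charge? The whole is a cation with one charge, taken without a counterion.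

Now walk through the shape, starting with the hydrogen. Before the step C3-H3 is 1.18 Å, at the saddle point 1.69 Å. Pd2-H3 is 1.60 Å in the transition state and 1.58 Å after the step. Turn next to the carbons on the metal. Pd2-C3 is 2.34 Å before the step and 2.28 Å at the transition state. Pd2-C5 is 2.04 Å before the step, 2.14 Å at the saddle and 2.30 Å after the step. Between those carbons, read the link itself. Before the step C5-C3 is 1.50 Å, at the transition state 1.41 Å, after the step 1.36 Å. Finish with the phosphorus atoms, reading each against the group across from it. At the transition state Pd2-P6 measures 2.28 Å; it is 2.34 Å before the step and 2.23 Å after the step. Pd2-P4 moves from 2.23 Å before the step to 2.31 Å at the saddle point and to 2.35 Å after the step.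

Now the energies. OrbMol v2 imitates ωB97M-V/def2-TZVPD; a small network taught at this level on like steps corrected its electronic energies. Take note of this before you read them: electronic energies include no zero-point energy, and a hydrogen moves in this step. Values are gas-phase electronic energy, measured from the first minimum. The step asks for an activation barrier of 4.2 kcal/mol. The path was followed from a single initial conformer. And where does it finish? The end lies at 0.5 kcal/mol against the start, which counts as level. The remaining steps of the cycle were not calculated.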